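The question is which bonds change in the step `CC(=O)O/[C:3]([CH:5]=[O:2])=[C:9](\C)[CH3:8]>>CC(=O)O/[C:3](=[CH:5]/[OH:2])[C:9](C)=[CH2:8]`, and where that step stands in its class. The bond to be made is H8-O2, and the bond to be broken is H8-C8. The step drawn here, read from left to right, is a [1,5] sigmatropic shift of hydrogen from a methyl group, cis to the carbonyl group, to the oxygen of an enone or enal, giving a dienol. The reactant is an enal. C5 is an aldehyde carbon, bonded to O2 by a double bond and to C3 by a single bond. C3 bears an acetoxy group through its ester oxygen and is joined to C9 by a double bond. C9 carries two methyl groups: C8, which holds H8 and two further hydrogens, stands cis to C5 across C3-C9, and the unlabelled methyl group stands cis to the acetoxy oxygen. The product is a dienol. H8 passes from C8 to O2, and O2 is now a hydroxyl oxygen on C5. C5-O2 drops to a single bond and C3-C5 rises to a double bond. C3-C9 drops to a single bond, and C8-C9 rises to a double bond. C8 is a methylene end with two hydrogens, and C9 bears the remaining methyl group. Across C3-C5 the hydroxyl group on C5 stands trans to the acetoxy oxygen and cis to C9. Reaction energies are differences between the reactant and the product, each at its lowest located minimum; the comparison is of electronic energies in the gas phase; one set of geometries, optimised at B3LYP-D3(BJ)/def2-SVP, serves both levels. This step's reaction energy reads 11.0 kcal/mol at M06-2X/def2-TZVP and 12.6 kcal/mol at ωB97M-V/def2-TZVP; the shift is +1.6 kcal/mol. Within the class, over 153 counted steps, the median shift is +1.8 kcal/mol and eight of ten fall between +1.5 kcal/mol and +2.0 kcal/mol; this step is among those counted and lies inside that span. With a further step of this class in hand, add 1.8 kcal/mol to its reaction energy at M06-2X/def2-TZVP to estimate the one at ωB97M-V/def2-TZVP, allowing 0.3 kcal/mol, as far as that span reaches from the median; the margin tells how well the one level can stand in for the other in this class, not how accurate either is. Applied to this step, the rule turns 11.0 kcal/mol into 12.8 kcal/mol (plus 1.8 kcal/mol), where ωB97M-V/def2-TZVP gives 12.6 kcal/mol, a gap of 0.2 kcal/mol, inside the margin.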